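Let us begin at the reactant end of the path, where every bond is still as drawn on the left of this scheme: `C/[C:2](=[CH:3]/[C:1](C(F)(F)F)=[O:7])[O:4][C:9](=O)c1ncco1>>C[C:2](/[CH:3]=[C:1](/C(F)(F)F)[O:7][C:9](=O)c1ncco1)=[O:4]`. As drawn, from left to right, this step is a 1,5-shift of an acyl group between the two oxygens of an enol ester of a 1,3-dicarbonyl compound. Now read the left side with me, atom by atom. C2 carries a methyl group and O4, and it is double-bonded to C3. C3 bears one hydrogen and is joined to C1. C1 carries the trifluoromethyl group and is double-bonded to O7. O4 is bonded to the acyl carbon C9, and C9 has its own carbonyl oxygen and a five-membered ring holding one nitrogen and one oxygen. So you have a chain of five atoms, O4, C2, C3, C1 and O7, with the acyl group on O4. What about the right side? It has the same chain, with C9 now on O7. You can count the changes yourself. O7-C9 forms and O4-C9 breaks. Inside the chain, C2-O4 rises to a double bond, and so does C1-C3, while O7-C1 drops to a single bond, and so does C3-C2. Notice what stays as drawn: the methyl group, the trifluoromethyl group and the ring are carried along.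

You need two conventions for our walk along the path. What follows is electronic energy at B3LYP-D3(BJ)/def2-SVP in the gas phase wherever nothing else is named, with each barrier counted from the minimum at the reactant end of the path. Bond orders are Wiberg bond orders in the IAO basis and charges are IAO charges.

Now put your eye on C9 and its two oxygens, O4 and O7. 2% into the stretch of the path in which the bonds change, the electronic energy at B3LYP-D3(BJ)/def2-SVP in the gas phase stands at 4.1 kcal/mol above the minimum at the reactant end of the path; O7-C9 is 2.33 Å long (bond order 0.06), O4-C9 is 1.40 Å long (0.91). Where along this stretch is the transition state? The transition state lies at 52% of the stretch of the path in which the bonds change. And how does it sit between the two ends? Judged by how far the bond changes have come, the transition state is central. How high is it? The calculation gives a barrier in electronic energy above the minimum at the reactant end of the path at B3LYP-D3(BJ)/def2-SVP in the gas phase that comes to 16.1 kcal/mol. Beside it stands a barrier in electronic energy above the minimum at the reactant end of the path at ωB97M-V/def2-TZVP//B3LYP-D3(BJ)/def2-SVP in the gas phase that comes to 17.7 kcal/mol.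

Which of the two bonds at C9 has come further at that point, O4-C9 or O7-C9? O4-C9 and O7-C9 are about equally far along at the transition state. Do these two bonds change together, or one after the other? Along the path O4-C9 and O7-C9 change together. For each bond you can read off the place on the path: O7-C9 reaches half of its change at 51% of the stretch of the path in which the bonds change, and O4-C9 reaches half of its change at 51% of that stretch. Along the path the bonds change in one stage.

Now go back to C9, with O7 and O4 on either side of it. 74% into the stretch of the path in which the bonds change, the electronic energy at B3LYP-D3(BJ)/def2-SVP in the gas phase stands at 10.2 kcal/mol above the minimum at the reactant end of the path; O7-C9 is 1.46 Å long (bond order 0.82), O4-C9 is 2.08 Å long (0.16). Mind you, the point at 74% of that stretch is not the path's end: its energy stands 9.5 kcal/mol above the minimum at the product end of the path. For the whole step the calculation gives a reaction energy of 0.7 kcal/mol in electronic energy between the minima at the two ends of the path at B3LYP-D3(BJ)/def2-SVP in the gas phase.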